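`Fc1cccc([C:1]#[CH:3])c1.C1CO[BH:4]O1`

C1-B4 and C3-H4 have to form and B4-H4 has to break in `Fc1cccc([C:1]#[CH:3])c1.C1CO[BH:4]O1>>Fc1cccc([C:1](=[CH2:3])[B:4]2OCCO2)c1`. The step drawn here, read from left to right, is a hydroboration of an alkyne by a free monomeric borane, boron and hydrogen adding to one side over four centres. Partner A is `[CH:3]#[C:1]c1cccc(F)c1`, which bears C1 and C3, and partner B is `[BH:4]1OCCO1`, which bears B4 and H4. C1 carries the benzene ring, on which the fluorine stands meta to the alkyne, and C3 is the terminal alkyne carbon with its own hydrogen. Partner B contains a five-membered ring. B4 belongs to that ring, where it is bonded to two oxygen atoms, and H4 is its third neighbour. In the drawn product, B4 is bonded to the ring-bearing carbon C1, the former H4 is bonded to the terminal carbon C3, and the triple bond C1-C3 has become a double bond. One hydrogen thus moves from boron to carbon while boron attaches to the neighbouring carbon. Several questions are open. How close do these four atoms come at the saddle point? Does each of the bonds change at the same pace? Where does charge move? What does it cost to bend each partner into shape, and how high is the barrier?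

The optimised transition state has lengths of 1.78 Å for C1-B4 and 1.63 Å for C3-H4 and 1.28 Å for B4-H4 at the transition state. The yardsticks at the ends of the path are B4-H4 measuring 1.20 Å at the reactant end of the path, C1-B4 measuring 1.56 Å at the product end of the path and C3-H4 measuring 1.09 Å. Lengths alone leave the progress of each bond open, and bond orders are the next measure to consult. By bond order is meant the Wiberg bond order in the IAO basis, by charge the IAO charge, at B3LYP-D3(BJ)/def2-SVP. The saddle point has a C1-B4 bond order of 0.50 at the transition state and a C3-H4 bond order of 0.20. Which of the two new bonds has come further? C1-B4 is further along than C3-H4 at the transition state. In terms of progress, C1-B4 has covered 51% of the way to its product bond order at the transition state, and C3-H4 has covered 21% of the way to its product bond order. B4-H4 has covered 35% of the way to its product bond order.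

Where between reactant and product does this structure lie? Across the step, the three forming and breaking bonds have made 36% of their change in bond order on average, and the saddle point is early. How many stages does the path have? In the calculation, along the path the bonds change in one stage. The carbon that receives H4 is the natural place to follow the charge. C3 has a charge of -0.22 e on C3 at the reactant end of the path and a charge of -0.08 e on C3 at the transition state.

The energies come next. Unless something else is named, barriers are counted from the separated molecules and given in enthalpy, in the gas phase, at PBE0-D3(BJ)/def2-SVP//B3LYP-D3(BJ)/def2-SVP. The climb to the saddle point comes out as a barrier of 23.7 kcal/mol above the separated molecules, in enthalpy at PBE0-D3(BJ)/def2-SVP//B3LYP-D3(BJ)/def2-SVP in the gas phase. Each partner has its own bending cost, and the two can be set side by side: the electronic distortion energy of partner B at B3LYP-D3(BJ)/def2-SVP in the gas phase, 27.2 kcal/mol, is larger than that of partner A, 7.6 kcal/mol. Against these costs stands an electronic interaction energy of -4.1 kcal/mol between the two distorted partners at the transition state at B3LYP-D3(BJ)/def2-SVP in the gas phase. Where does the step end? The calculation places its end at a -52.6 kcal/mol reaction energy between the separate, relaxed molecules of the two sides, in enthalpy at PBE0-D3(BJ)/def2-SVP//B3LYP-D3(BJ)/def2-SVP in the gas phase. For steps of this kind the more reliable ωB97M-V/def2-TZVP puts the barrier about 9 kcal/mol higher than PBE0-D3(BJ)/def2-SVP does. For steps of this kind ωB97M-V/def2-TZVP puts the reaction energy about 8 kcal/mol higher than PBE0-D3(BJ)/def2-SVP does, which would make it about -45 kcal/mol in enthalpy for this step.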